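Look at what hangs on the reacting atoms in `CC/[CH:4]=[N+:1](/C)[O-:3].C[C:7]#[C:2]Br>>CC[C@H:4]1[N:1](C)[O:3][C:7](C)=[C:2]1Br`. On the nitrone, C4 carries an ethyl group and one hydrogen, and it is double-bonded to N1. N1 carries a methyl group and O3, and it has the formal plus charge. O3 has the formal minus charge and nothing else attached. The three reacting atoms of this molecule therefore run C4, N1, O3, with an alkyl group on C4 and another on N1. On the alkyne, the two carbons of the triple bond are C2 and C7. C2 bears a bromine atom and C7 bears a methyl group, so each end of the alkyne has one substituent and the two ends differ.

As drawn, from left to right, this step is a 1,3-dipolar cycloaddition of a nitrone to an alkyne.

With the drawing in hand, take the change bond by bond. Two new bonds form: C4-C2 and O3-C7. The ethyl-bearing carbon of the nitrone is joined to the bromine-bearing carbon of the alkyne, and the oxygen is joined to the methyl-bearing carbon. C4-N1 drops to a single bond. C2-C7 drops to a double bond. N1-O3 is drawn as a single bond on both sides of the arrow. No bond is drawn as breaking and no atom leaves: everything in the two starting molecules ends up in the product.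

The product is a five-membered ring, which runs C4, N1, O3, C7, C2 and back to C4. The formal charges are gone. N1 keeps its methyl group and is now neutral, bonded to C4 and O3. C4 keeps its ethyl group and its hydrogen, and with N1 and C2 it now has four different neighbours, drawn in one configuration. The one double bond of the ring joins C7 and C2, with the methyl group still on C7 and the bromine atom still on C2. The bromine-bearing carbon therefore stands next to C4, and the methyl-bearing carbon stands next to O3.

At the saddle point the reacting atoms C4, N1, O3, C7 and C2 form a ring of five atoms. How far along the path from the two molecules to the product does that saddle point stand, and where does this step stand among its like?

Energies are electronic, at B3LYP-D3(BJ)/def2-SVP in the gas phase, counted from the complex of the two partners; how far a bond has come means the share made of its change in Wiberg bond order between the path's two ends. The barrier comes to 16.2 kcal/mol, the reaction energy to -46.3 kcal/mol. The saddle point in numbers: C4-C2 2.22 Å (bond order 0.31) and O3-C7 2.22 Å (bond order 0.26). At the saddle point the two forming bonds have come 28% of their way on the mean; its class, 223 steps computed alike, has a median of 31%, with eight of ten from 28% to 33%: this step lies at the lower edge of that span, within a point of its end. Of these steps the half with a reaction energy of -43.3 kcal/mol or under has its saddle points at a median of 29%, the other half at 32%: in this class the bonds have come less far at the saddle points of the more downhill steps; this step is of the more downhill half. Three classes, computed alike and ordered by their median reaction energies, each with that median and, behind it, the median of how far the bonds have come at its saddle points: this step's class, 223 steps: -43.3 kcal/mol, 31%; a 1,3-dipolar cycloaddition of an azimine to an alkene, 45 steps: -26.9 kcal/mol, 39%; an azide-tetrazole ring closure, 382 steps: +0.9 kcal/mol, 36%. On a next step of this step's class allow for 3 points to either side of the class's median: eight of ten or more of its steps lie within that; less far the more downhill that next step is. At the more reliable ωB97M-V/def2-TZVP the median reaction energy for the azide-tetrazole ring closure would be about -5 kcal/mol in place of +0.9 kcal/mol, so over half of the steps counted for it are downhill, not uphill.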